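`C/[N:4]=[C:3](\O)[N:6](N)[C:1](C)=O`

Student: If a paper quotes a barrier for this acyl shift, how does the number depend on the level at which it is evaluated?

Tutor: Start with the bonds. C1-N4 forms and N6-C1 breaks, and that is the whole of what is made and lost. The reactant is `C/[N:4]=[C:3](\O)[N:6](N)[C:1](C)=O`. C1 is the carbonyl carbon of the acetyl group, and it is attached to N6, the nitrogen that also carries the amino group. N6 is joined to C3, the carbon with the hydroxyl group, and C3 is doubly bonded to N4, which carries a methyl group. In the product `C[N:4]([C:1](C)=O)/[C:3](O)=[N:6]/N` the acetyl group stands on N4. As drawn, N6-C3 rises to a double bond and C3-N4 drops to a single bond. The acetyl carbon thus passes from one nitrogen of the N6, C3, N4 unit to the other. At the saddle point the reacting atoms C1, N4, C3 and N6 form a ring of four atoms.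

The saddle point and the minima on both sides of it were optimised at B3LYP-D3(BJ)/def2-SVP in the gas phase. The other levels are single points on those structures. What stays open is this: how high is the barrier for moving the acetyl group across, and what does each of the other levels make of it? Is the reaction energy of one sign everywhere?

A convention is needed before any energy: barriers are counted from the minimum at the reactant end of the path; unless something else is named they are given in electronic energy, in the gas phase, at B3LYP-D3(BJ)/def2-SVP.

Now the barriers, one level after another: keeping the structures of the saddle point and of the minima on both sides as B3LYP-D3(BJ)/def2-SVP gave them, the barrier in electronic energy above the minimum at the reactant end of the path in the gas phase is 37.4 kcal/mol at B3LYP-D3(BJ)/def2-SVP, 37.1 kcal/mol at M06-2X/def2-TZVP and 35.3 kcal/mol at ωB97M-V/def2-TZVP.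

The reaction energies come next, in the same order of levels. For the geometry's own level the calculation finds a reaction energy in electronic energy between the minima at the two ends of the path at B3LYP-D3(BJ)/def2-SVP in the gas phase that comes to 1.0 kcal/mol. The next level yields a reaction energy in electronic energy between the minima at the two ends of the path at M06-2X/def2-TZVP//B3LYP-D3(BJ)/def2-SVP in the gas phase that comes to 0.1 kcal/mol. The third one has a reaction energy in electronic energy between the minima at the two ends of the path at ωB97M-V/def2-TZVP//B3LYP-D3(BJ)/def2-SVP in the gas phase that comes to -0.2 kcal/mol.

What remains are the shifts of the barrier against the level of the geometry. As for the second of the three levels, in electronic energy in the gas phase, the change from B3LYP-D3(BJ)/def2-SVP to M06-2X/def2-TZVP//B3LYP-D3(BJ)/def2-SVP moves the barrier, counted from the minimum at the reactant end of the path, by 0.3 kcal/mol, which counts as about the same. As for the third, in electronic energy in the gas phase, the change from B3LYP-D3(BJ)/def2-SVP to ωB97M-V/def2-TZVP//B3LYP-D3(BJ)/def2-SVP lowers the barrier, counted from the minimum at the reactant end of the path, by 2.1 kcal/mol.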